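Only the drawn structures, the bonds that change and the question asked lay before the forecaster, with no length, bond order or energy from the calculation. The reaction as drawn is `N#Cc1cccc([N:1]=[N+:8]=[N-:4])c1.C[C:6](C(=O)C(F)(F)F)=[CH2:7]>>C[C@@:6]1(C(=O)C(F)(F)F)[N:4]=[N:8][N:1](c2cccc(C#N)c2)[CH2:7]1`. As drawn, from left to right, this step is a 1,3-dipolar cycloaddition of an azide to an alkene. Partner A is `N#Cc1cccc([N:1]=[N+:8]=[N-:4])c1`, which bears N1, N4 and N8, and partner B is `[CH2:7]=[C:6](C)C(=O)C(F)(F)F`, which bears C6 and C7.

The drawing can be read directly. In partner A, N1 carries an aryl ring with a cyano group, N8 stands in the middle of the chain of three nitrogens, and N4 is the free end of that chain. In partner B, C6 and C7 are the two alkene carbons. C7 is a methylene end, and C6 carries a methyl group and a trifluoroacetyl group. Two bonds form, N1-C7 and N4-C6, and the product holds a ring of five atoms: N1, N8, N4, C6 and C7. In that ring N4 and N8 are doubly bonded, N1 still carries the aryl ring, and C6 has become a quaternary carbon. C7-C6 drops to a single bond, and so does N1-N8. The drawing gives no length and no barrier height. Three questions stay open: how long the two forming bonds are at the transition state, where that state lies along the path, and how high the barrier is.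

From these structures the forecaster reasoned that no bond would be fully broken and that the two pi systems would reorganise into the ring. It expected a strongly exothermic step and a central transition state. The forecaster thought that C7 would carry the largest vacant-orbital coefficient of the alkene, since the trifluoroacetyl group would pull density from the terminus. It reasoned that C6 would be harder to approach because it carries both substituents and becomes quaternary. The forecaster concluded that N1-C7 would be the shorter forming bond at the transition state and that N4-C6 would be the longer. It argued that the s-trans carbonyl would reduce the activation of the alkene but that it would also ease the contact with the methyl group. The barrier should then be that of a reasonably activated step with one carbon that is hard to reach. The forecaster inferred its height from how aryl azides should behave with activated alkenes bearing two groups on one carbon.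

The geometry comes first. The calculation finds a saddle point with a single imaginary frequency of 393i cm-1. The path runs in one stage. Of the stretching of the two forming bonds in the imaginary mode, N1-C7 makes up 52%, and of the stretching of the two forming bonds in the imaginary mode, N4-C6 makes up 48%. The optimised structure has N1-C7 at 2.02 Å at the transition state. The forecast of 2.08 Å for N1-C7 is 0.06 Å longer than the calculated value and counts as a hit. At the new bond to the substituted carbon, the same structure shows N4-C6 at 2.24 Å. The forecast of 2.36 Å for N4-C6 is 0.12 Å longer than the calculated value and counts as a hit. N1-C7 at the transition state, 2.02 Å, is shorter than N4-C6, 2.24 Å. The closed ring has N1-C7 at 1.46 Å at the product end of the path and N4-C6 at 1.51 Å.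

The place of the saddle point along the path is a matter of bond orders, and these need a definition: by bond order is meant the Wiberg bond order in the IAO basis, by charge the IAO charge, at B3LYP-D3(BJ)/def2-SVP. The two new bonds show a bond order of 0.41 for N1-C7 at the transition state and a bond order of 0.30 for N4-C6. The bond order of N4-C6 at the transition state, 0.30, is smaller than that of N1-C7, 0.41. Among the bonds already present in the partners, the saddle point has a bond order of 1.36 for N1-N8 at the transition state, a bond order of 1.43 for C7-C6 and a bond order of 2.15 for N8-N4. N1-C7 has covered 42% of the way to its product bond order, and N4-C6 has covered 32% of the way to its product bond order. The two forming bonds have made 37% of their change in bond order on average. The calculation assigns a synchronicity of 0.86 at the transition state. As to where the saddle point stands on the path, the blind forecast that the transition state would be central does not hold: the transition state is early.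

What remains is the height of the climb, and here the convention for the energies has to be stated. The level is ωB97M-V/def2-TZVP//B3LYP-D3(BJ)/def2-SVP in the gas phase, the energies are given in electronic energy and a barrier is counted from the complex of the two partners, unless something else is named. Over the whole step the calculation gives a reaction energy of -21.8 kcal/mol between the minima at the two ends of the path, in electronic energy at ωB97M-V/def2-TZVP//B3LYP-D3(BJ)/def2-SVP in the gas phase. The energy needed to reach the saddle point can be divided into what each partner pays to deform and what the two recover from each other. The electronic distortion energy of partner A at B3LYP-D3(BJ)/def2-SVP in the gas phase, 21.0 kcal/mol, is larger than that of partner B, 7.8 kcal/mol. Against these costs stands an electronic interaction energy of -18.4 kcal/mol between the two distorted partners at the transition state at B3LYP-D3(BJ)/def2-SVP in the gas phase. The 21.0 kcal/mol of electronic energy to distort partner A, the 7.8 kcal/mol of electronic energy to distort partner B and the electronic interaction energy of -18.4 kcal/mol between them add up to the barrier of 10.4 kcal/mol in electronic energy above the separated molecules at B3LYP-D3(BJ)/def2-SVP in the gas phase. The reference barrier of this discussion is a 20.7 kcal/mol barrier above the complex of the two partners, in electronic energy at ωB97M-V/def2-TZVP//B3LYP-D3(BJ)/def2-SVP in the gas phase. The blind forecast of 18.5 kcal/mol for the barrier in electronic energy above the complex of the two partners at ωB97M-V/def2-TZVP//B3LYP-D3(BJ)/def2-SVP in the gas phase lies 2.2 kcal/mol under the calculated value.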